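What does a sceptic need before accepting a barrier? The structures come first. In `C=C/[C:1](=[CH:6]\[CH:9]=[CH:7]/[CH3:3])C(F)(F)F`, C1 carries the trifluoromethyl group and a vinyl group and is doubly bonded to C6. C6 is singly bonded to C9, C9 is doubly bonded to C7, and C7 is joined to the methyl carbon C3, which holds H3. In `[CH2:3]=[CH:7]/[CH:9]=[CH:6]\[C@@H:1](C=C)C(F)(F)F`, the former H3 stands on C1, beside the same two groups, and C3 has become a methylene end. H3-C3 breaks and H3-C1 forms. C3-C7 and C9-C6 each rise to a double bond, while C7-C9 and C6-C1 each drop to a single bond.

How high is the saddle point of this transfer? And which quantity, counted from which structure, is meant by that height? A convention has to be stated before any answer: barriers are counted from the reactant at its lowest located minimum; unless something else is named they are given in electronic energy, in the gas phase, at ωB97M-V/def2-TZVP//B3LYP-D3(BJ)/def2-SVP. For the bare electronic energy, the calculation arrives at a barrier in electronic energy above the reactant at its lowest located minimum at ωB97M-V/def2-TZVP//B3LYP-D3(BJ)/def2-SVP in the gas phase that comes to 41.3 kcal/mol.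

What happens once vibrations enter? Going from electronic energy to electronic energy with zero-point energy at B3LYP-D3(BJ)/def2-SVP in the gas phase lowers the barrier, counted from the reactant at its lowest located minimum, by 3.2 kcal/mol. With the zero-point term included, the step shows a barrier in electronic energy with zero-point energy above the reactant at its lowest located minimum at ωB97M-V/def2-TZVP//B3LYP-D3(BJ)/def2-SVP in the gas phase that comes to 38.1 kcal/mol.

Does the enthalpy tell a different story? Going from electronic energy to enthalpy at B3LYP-D3(BJ)/def2-SVP in the gas phase lowers the barrier, counted from the reactant at its lowest located minimum, by 4.0 kcal/mol. The step then has a barrier in enthalpy above the reactant at its lowest located minimum at ωB97M-V/def2-TZVP//B3LYP-D3(BJ)/def2-SVP in the gas phase that comes to 37.3 kcal/mol.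

One further kind of energy remains to be examined. The free energy of activation is the difference in free energy between the saddle point and the starting structure. With every mode treated harmonically, the step has a barrier in free energy (harmonic, 1 atm) above the reactant at its lowest located minimum at ωB97M-V/def2-TZVP//B3LYP-D3(BJ)/def2-SVP in the gas phase that comes to 39.2 kcal/mol. In terms of the shift, going from electronic energy to free energy (harmonic, 1 atm) at B3LYP-D3(BJ)/def2-SVP in the gas phase lowers the barrier, counted from the reactant at its lowest located minimum, by 2.1 kcal/mol.

What do the low modes contribute? Going from electronic energy to free energy (low modes after Grimme, 1 atm) at B3LYP-D3(BJ)/def2-SVP in the gas phase lowers the barrier, counted from the reactant at its lowest located minimum, by 2.2 kcal/mol. Treated in this way, the step has a barrier in free energy (low modes after Grimme, 1 atm) above the reactant at its lowest located minimum at ωB97M-V/def2-TZVP//B3LYP-D3(BJ)/def2-SVP in the gas phase that comes to 39.1 kcal/mol.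

The standard state still has to be examined. On the molar scale, the harmonic treatment yields a barrier in free energy (harmonic, 1 M) above the reactant at its lowest located minimum at ωB97M-V/def2-TZVP//B3LYP-D3(BJ)/def2-SVP in the gas phase that comes to 39.2 kcal/mol. The corresponding value with the low modes after Grimme is a barrier in free energy (low modes after Grimme, 1 M) above the reactant at its lowest located minimum at ωB97M-V/def2-TZVP//B3LYP-D3(BJ)/def2-SVP in the gas phase that comes to 39.1 kcal/mol.

One question remains: where does the count begin? Every value so far starts from the reactant at its lowest located minimum. Tracing the path back from the saddle point leads to a minimum at its reactant end, and that minimum is a starting point of its own. Back in electronic energy and counted from there, the step shows a barrier in electronic energy above the minimum at the reactant end of the path at ωB97M-V/def2-TZVP//B3LYP-D3(BJ)/def2-SVP in the gas phase that comes to 37.3 kcal/mol.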